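A: On seeing `[H]/N=C1\C[C:1](C)=[N:7][N:9]=[C:2]1C` and `[H]/N=C1\C[C-:1](C)[N+:7]2=[N:9][C@:2]12C`, the forecaster thought of a ring closure inside a ring. C2 is double-bonded to N9 in the six-membered ring, and N9 is bonded to N7. The new bond C2-N7 forms, so a ring of three atoms appears, fused to the old one.

B: What do the drawn structures show besides that?

A: No bond is lost. In the product C1 carries a formal negative charge and N7 a formal positive one, and C2 has four single bonds. C1-N7 drops to a single bond as drawn, and C2-N9 drops to a single bond as well, while N7-N9 rises to a double bond.

B: How did the forecaster get from there to a barrier?

A: The forecaster reasoned that a small ring, separated charges and lost delocalization would all make the product costly. It thought that the methyl groups on C1 and C2 would do nothing for a carbanion. The forecaster argued that the exocyclic imine would leave conjugation once C2 became tetrahedral, and that this would add to the cost. The barrier was therefore expected to be beyond thermal reach.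

B: And the look of the transition state?

A: The forecaster reasoned that the product should lie high above the reactant, so the saddle point should look like the product. The forming bond was expected to be already short there.

B: Then to the geometry. Where does C2-N7 stand at the saddle point?

A: The calculation gives C2-N7 measuring 1.62 Å at the transition state, and then C2-N7 measuring 1.43 Å at the product end of the path. The mode that carries the closure has a single imaginary frequency of 443i cm-1, and the path runs in one stage.

B: Do the bond orders tell how far the closure has gone?

A: A word on definitions: the charges are IAO charges and the bond orders are of Wiberg's kind, in the IAO basis, at B3LYP-D3(BJ)/def2-SVP. The calculation finds C2-N7 with a bond order of 0.71 at the transition state, and C2-N7 has covered 80% of the way to its product bond order. The two neighbouring bonds appear as C1-N7 with a bond order of 1.55 and C2-N9 with a bond order of 1.14.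

B: What about the charges on the two atoms that join?

A: The calculation puts N7 with a charge of -0.19 e at the reactant end of the path and C2 with a charge of 0.14 e. At the saddle point it has N7 with a charge of -0.03 e at the transition state and C2 with a charge of 0.23 e.

B: Now the energies. Counted how?

A: By this convention: barriers are counted from the minimum at the reactant end of the path; unless something else is named they are given in electronic energy, in the gas phase, at ωB97M-V/def2-TZVP//B3LYP-D3(BJ)/def2-SVP. The calculation gives a barrier of 74.9 kcal/mol in electronic energy above the minimum at the reactant end of the path at ωB97M-V/def2-TZVP//B3LYP-D3(BJ)/def2-SVP in the gas phase.

B: And across the whole step?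

A: The calculation gives a reaction energy of 72.7 kcal/mol in electronic energy between the minima at the two ends of the path at ωB97M-V/def2-TZVP//B3LYP-D3(BJ)/def2-SVP in the gas phase.

B: Then the guesses, one by one. The height?

A: On the height, the blind forecast of 62.0 kcal/mol for the barrier in electronic energy above the minimum at the reactant end of the path at ωB97M-V/def2-TZVP//B3LYP-D3(BJ)/def2-SVP in the gas phase came out 12.9 kcal/mol too low.

B: The place of the saddle point along the path?

A: There, the blind forecast that the transition state would be late holds: the saddle point is late.

B: And the forming bond?

A: On its length, the blind forecast of 1.75 Å for C2-N7 at the transition state came out 0.13 Å too long, which counts as a hit.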